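Notes to self on this one; start with the ring. `CC(=O)O[C:2]1=[CH:6][CH2:5][C:1](=O)[O:9][C@@H:8]1C` is a six-membered ring with one ring oxygen and one ring carbonyl group. Going round it: C1 is the carbonyl carbon, bonded to O9 and to C5. O9 goes on to C8, which bears a methyl group and one hydrogen. C8 is bonded to C2, which carries the acetoxy group and no hydrogen. C2 has a double bond to C6, a ring carbon with one hydrogen, and C6 is bonded to C5, a methylene carbon that closes the circuit back to C1.

Now the bond list. C5-C1 breaks and C8-O9 breaks. That frees C1, O9 and the carbonyl oxygen as `O=[C:1]=[O:9]`, with O9-C1 gaining double-bond character. In the remaining chain, C5-C6 rises to a double bond, C2-C8 rises to a double bond, and C6-C2 drops to a single bond. The result is the diene `[CH2:5]=[CH:6]/[C:2](=[CH:8]/C)OC(C)=O`, with a methylene end at C5, the acetoxy group still on C2 and the methyl group still on C8.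

Where is the fork, then? The bonds are identical on both sides: `CC(=O)O[C:2]1=[CH:6][CH2:5][C:1](=O)[O:9][C@@H:8]1C>>CC(=O)O/[C:2]([CH:6]=[CH2:5])=[CH:8]\C.O=[C:1]=[O:9]` against `CC(=O)O[C:2]1=[CH:6][CH2:5][C:1](=O)[O:9][C@H:8]1C>>CC(=O)O/[C:2]([CH:6]=[CH2:5])=[CH:8]/C.O=[C:1]=[O:9]`. The two reactant drawings, `CC(=O)O[C:2]1=[CH:6][CH2:5][C:1](=O)[O:9][C@@H:8]1C` and `CC(=O)O[C:2]1=[CH:6][CH2:5][C:1](=O)[O:9][C@H:8]1C`, are mirror images, and either enantiomer can take either path; the fork is that the alkene between C2 and C8 ends up Z on one path and E on the other. The paths therefore go by those names, the Z-alkene path and the E-alkene path.

Open questions to keep in view. How far have the two breaking bonds stretched at each transition state? Which of the two has come further? How high is each barrier, and how wide is the gap between them? Where do the two transition states differ?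

For the bookkeeping, the charges are IAO charges and the bond orders are of Wiberg's kind, in the IAO basis, at B3LYP-D3(BJ)/def2-SVP. Take the Z-alkene path to its saddle point: the optimised structure there has 1.76 Å for C5-C1 and 2.22 Å for C8-O9 at the Z-alkene transition state. As for progress on this path, at the Z-alkene transition state, C8-O9 is further along than C5-C1.

Same walk along the E-alkene path: its saddle point has 1.79 Å for C5-C1 and 2.26 Å for C8-O9 at the E-alkene transition state. For the pair of bonds on this path, at the E-alkene transition state, C5-C1 is less advanced than C8-O9.

Next, the heights, which I want on one common footing. Energies are given in electronic energy at ωB97M-V/def2-TZVP//B3LYP-D3(BJ)/def2-SVP in the gas phase, unless something else is named, and a barrier is counted from the reactant at its lowest located minimum. Setting the two paths side by side, from the E-alkene path to the Z-alkene path the barrier in electronic energy above the reactant at its lowest located minimum at ωB97M-V/def2-TZVP//B3LYP-D3(BJ)/def2-SVP in the gas phase goes down by 7.5 kcal/mol, from 48.7 kcal/mol to 41.2 kcal/mol. For the verdict, the Z-alkene path is favoured over the E-alkene path, of the paths computed.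

What sets the two saddle points apart? Start with the carbon-oxygen bond that breaks: C8-O9 at the E-alkene transition state, 2.26 Å, is longer than that bond at the Z-alkene transition state, 2.22 Å. And where do they stand along the path? In the calculation, the transition state is central in both paths. What about the other bond and the charges? The two paths are about the same in the C5-C1 distance, the charge on C5, the charge on C8, the charge on O9 and the charge on C1, all at the transition state.

A separate question concerns the end of the reaction, with the diene and the carbon dioxide relaxed and apart from each other. How do the two paths compare there? The reaction energy in electronic energy between the separate, relaxed molecules of the two sides at ωB97M-V/def2-TZVP//B3LYP-D3(BJ)/def2-SVP in the gas phase on the E-alkene path, 2.8 kcal/mol, is higher than that on the Z-alkene path, 0.8 kcal/mol.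

One more item for later reference. What do the barriers look like from the calculation that supplied the geometries? The barrier in electronic energy above the reactant at its lowest located minimum at B3LYP-D3(BJ)/def2-SVP in the gas phase on the Z-alkene path, 36.3 kcal/mol, is lower than that on the E-alkene path, 42.8 kcal/mol.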